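`C[C:4](O[C:6](O)=[O:5])=[C:1]=O`

Let us draw the ring in which the bonds change: at the saddle point the reacting atoms C4, C1, O5 and C6 form a ring of four atoms. We write the whole step on the board as `C[C:4](O[C:6](O)=[O:5])=[C:1]=O>>C[C:4]12O[C:6]1(O)[O:5][C:1]2=O`. The reactant `C[C:4](=[C:1]=O)O[C:6](=[O:5])O` is an open chain. C4 carries a methyl group, is doubly bonded to C1, and is joined through an oxygen atom to C6. C1 in turn carries its own doubly bonded oxygen. C6 holds a hydroxyl group and the doubly bonded O5.

Now we read off what has to happen to reach `C[C:4]12O[C:6]1(O)[O:5][C:1]2=O`. The bond C6-C4 forms, and with the bridging oxygen already in place a ring of three atoms is drawn in the product. The bond C1-O5 forms as well, and the drawn product gains a second ring, of four atoms, which shares the edge between C4 and C6 with the small one. Along the way C4-C1 drops to a single bond, and C6-O5 drops to a single bond too. Two bonds form and none breaks outright.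

We found the saddle point and the minima on both sides by optimisation at B3LYP-D3(BJ)/def2-SVP; every other level we discuss is a single point on those structures. Before we write any energy, we fix our convention: unless something else is named, an energy here is an electronic energy at B3LYP-D3(BJ)/def2-SVP in the gas phase, and a barrier is counted from the minimum at the reactant end of the path.

How high is the climb from the open chain to this four-atom ring of reacting atoms? How does the number move when we change the level? For the first question, the barrier in electronic energy above the minimum at the reactant end of the path in the gas phase, always with the saddle point and the minima on both sides as optimised at B3LYP-D3(BJ)/def2-SVP, comes to 48.6 kcal/mol at B3LYP-D3(BJ)/def2-SVP, 48.3 kcal/mol at B3LYP/def2-SVP and 45.5 kcal/mol at ωB97M-V/def2-TZVP.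

We take the levels one at a time, starting with the dispersion term. Here at B3LYP-D3(BJ)/def2-SVP, in electronic energy, the D3(BJ) dispersion term moves the barrier, counted from the minimum at the reactant end of the path, by 0.3 kcal/mol, which counts as about the same. Then we turn to the other level, where set against B3LYP-D3(BJ)/def2-SVP, ωB97M-V/def2-TZVP//B3LYP-D3(BJ)/def2-SVP lowers the barrier, counted from the minimum at the reactant end of the path, by 3.1 kcal/mol, both in electronic energy in the gas phase.

And where does the bicyclic product lie against the open chain? The geometry's own level yields a 32.8 kcal/mol reaction energy in electronic energy between the minima at the two ends of the path at B3LYP-D3(BJ)/def2-SVP in the gas phase. With the dispersion term left out we obtain a 32.5 kcal/mol reaction energy in electronic energy between the minima at the two ends of the path at B3LYP/def2-SVP//B3LYP-D3(BJ)/def2-SVP in the gas phase. The last entry on our board is a 26.6 kcal/mol reaction energy in electronic energy between the minima at the two ends of the path at ωB97M-V/def2-TZVP//B3LYP-D3(BJ)/def2-SVP in the gas phase.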